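Bonds to track in `Clc1ccc([C:1]2=[CH:5][C@H:4]3O[C@@H:2]2[CH:3]=[CH:8]3)cc1>>Clc1ccc([C:1]#[CH:5])cc1.o1[cH:4][cH:8][cH:3][cH:2]1`: C4-C5 and C2-C1 break, and no bond forms between two atoms that are unbonded in the reactant. As drawn, from left to right, this step is a retro-Diels-Alder loss of an alkyne from a 7-oxanorbornadiene to a furan. The reactant is a bicycle with C2 and C4 as bridgeheads. Three bridges join them: the oxygen, the C3-C8 alkene and the C1-C5 alkene. C1 carries a para-chlorophenyl group and no hydrogen, while C5, C2, C3, C4 and C8 carry one hydrogen each. One product, `[CH:5]#[C:1]c1ccc(Cl)cc1`, is a terminal alkyne: C5 is its end carbon and C1 the carbon bonded to the ring. C1-C5 rises to a triple bond. The other product, `[cH:3]1[cH:8][cH:4]o[cH:2]1`, is furan, a five-membered ring of one oxygen and four carbons. From the oxygen its ring runs C4, C8, C3, C2 and back to the oxygen. C4-C8 and C3-C2 each rise to a double bond, and C8-C3 drops to a single bond. By reaction energy is meant the difference between the separate, relaxed molecules of the two sides; both levels are run on one set of geometries, from B3LYP-D3(BJ)/def2-SVP; the comparison is of electronic energies in the gas phase. This step's reaction energy is 9.5 kcal/mol at M06-2X/def2-TZVP and 14.0 kcal/mol at ωB97M-V/def2-TZVP; the shift is +4.5 kcal/mol. In this class, with 242 steps counted, the same change of level shifts the reaction energy by +4.5 kcal/mol in the median, by +3.7 kcal/mol to +5.5 kcal/mol in eight of ten; this step is among those counted and lies inside that span. With a further step of this class in hand, add 4.5 kcal/mol to its reaction energy at M06-2X/def2-TZVP to estimate the one at ωB97M-V/def2-TZVP, usually to within 1.0 kcal/mol, that span's farthest reach from its median; the margin tells how well the one level can stand in for the other in this class, not how accurate either is. On this step 9.5 kcal/mol plus 4.5 kcal/mol gives 14.0 kcal/mol, which is the value computed at ωB97M-V/def2-TZVP to the tenth.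

How often such an estimate holds was counted on some computed cases of the class; for further cases it may hold less often.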